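`C[Si](C)(C)C[n:4]1[n:6][c:8](C)[o:5][c:3]1=O`

Both reactants are built on one ring, and most of it is common to them: a methyl group on C8, a carbonyl oxygen on C3, and O5 between C3 and C8. Only the group on N4 differs. One member has a (trimethylsilyl)methyl group there, `C[c:8]1[n:6][n:4](C[Si](C)(C)C)[c:3](=O)[o:5]1`, the other a 4-(methoxycarbonyl)phenyl group, `COC(=O)c1ccc(-[n:4]2[n:6][c:8](C)[o:5][c:3]2=O)cc1`. In the first, a saturated carbon joins N4 to silicon; in the second, N4 is bonded directly to an aryl ring with an ester group at the para position.

What happens to these rings? For the first member the step is drawn as `C[Si](C)(C)C[n:4]1[n:6][c:8](C)[o:5][c:3]1=O>>C[Si](C)(C)C[N-:4][N+:6]#[C:8]C.O=[C:3]=[O:5]`. The second member gives `C[C:8]#[N+:6][N-:4]c1ccc(C(=O)OC)cc1` and carbon dioxide. C8-O5 breaks and N4-C3 breaks. C3 departs with O5 as carbon dioxide, and N4, N6 and C8 remain as an open chain. The varied group stands on N4, an atom that loses a bond in this step.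

What should the group on N4 do to the barrier? The forecaster reasoned that negative charge would gather on N4 as the carbon dioxide departed. The aryl ring and its para ester were expected to spread that charge. The forecaster argued that a saturated carbon on N4 would offer no comparable relief. The forecaster concluded that the 4-(methoxycarbonyl)phenyl member should have the lower barrier. It also guessed a definite size for the gap between the two.

What follows is electronic energy at ωB97M-V/def2-TZVP on geometries from B3LYP-D3(BJ)/def2-SVP in the gas phase wherever nothing else is named, with each barrier counted from the reactant at its lowest located minimum. The blind forecast that the 4-(methoxycarbonyl)phenyl member would have the lower barrier holds: the barrier in electronic energy above the reactant at its lowest located minimum at ωB97M-V/def2-TZVP//B3LYP-D3(BJ)/def2-SVP in the gas phase for the (trimethylsilyl)methyl member, 60.7 kcal/mol, is higher than that for the 4-(methoxycarbonyl)phenyl member, 59.2 kcal/mol. On the size of the gap, the blind forecast of 4.0 kcal/mol for the gap by which the 4-(methoxycarbonyl)phenyl member would lie below the other, both barriers taken in electronic energy above the reactant at its lowest located minimum at ωB97M-V/def2-TZVP//B3LYP-D3(BJ)/def2-SVP in the gas phase, came out 2.5 kcal/mol too large. In the calculation, the barrier in electronic energy above the reactant at its lowest located minimum at ωB97M-V/def2-TZVP//B3LYP-D3(BJ)/def2-SVP in the gas phase of the 4-(methoxycarbonyl)phenyl member lies 1.5 kcal/mol below that of the (trimethylsilyl)methyl member.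

By bond order is meant the Wiberg bond order in the IAO basis, by charge the IAO charge, at B3LYP-D3(BJ)/def2-SVP. Where do the two transition states stand on the way from ring to fragments? The transition state is late in both members. The group was changed on N4, and the bond at that atom is N4-C3; the other breaking bond is C8-O5. Which of the two has moved on in each member? C8-O5 is further along than N4-C3 at the transition state of the (trimethylsilyl)methyl member, and at the transition state of the 4-(methoxycarbonyl)phenyl member, N4-C3 is less advanced than C8-O5. The two members are about the same in the mean share of their change in bond order that the two breaking bonds have made, the charge on N4 and the charge on C3, all at the transition state. How evenly do the two bonds change? The synchronicity at the transition state of the (trimethylsilyl)methyl member, 0.69, is smaller than that at the transition state of the 4-(methoxycarbonyl)phenyl member, 0.78.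

C8 stands two bonds from N4, by way of N6. What charge does it carry? The charge on C8 at the transition state of the 4-(methoxycarbonyl)phenyl member, 0.25 e, is more positive than that at the transition state of the (trimethylsilyl)methyl member, 0.20 e. Where does the step end, with the two products apart? The reaction energy in electronic energy between the separate, relaxed molecules of the two sides at ωB97M-V/def2-TZVP//B3LYP-D3(BJ)/def2-SVP in the gas phase for the (trimethylsilyl)methyl member, 54.5 kcal/mol, is higher than that for the 4-(methoxycarbonyl)phenyl member, 48.0 kcal/mol.

Now O5, the ring oxygen that parts from C8. At this atom, the charge on O5 at the transition state of the (trimethylsilyl)methyl member, -0.53 e, is more negative than that at the transition state of the 4-(methoxycarbonyl)phenyl member, -0.48 e. Does the charge on O5 go along with the barrier here?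

In this pair the lower barrier in electronic energy above the reactant at its lowest located minimum at ωB97M-V/def2-TZVP//B3LYP-D3(BJ)/def2-SVP in the gas phase goes with the less negative charge on O5 at the transition state.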